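How high is the barrier of this step, and how close can someone come to it from the structures alone?

Let us begin with what the forecaster could see, and what not. It could see the structures, the bonds that change, the level, the medium and what was asked. It could see no number of the calculation, so you and I will start from the same place.

Here is the step as drawn: `Br[C:3]#[N+:8][O-:4].COC(=O)[C:7]#[C:9]c1ccccc1>>COC(=O)[c:7]1[c:3](Br)[n:8][o:4][c:9]1-c1ccccc1`. The step drawn here, read from left to right, is a 1,3-dipolar cycloaddition of a nitrile oxide to an alkyne. Partner A is `[O-:4][N+:8]#[C:3]Br`, which bears C3, O4 and N8, and partner B is `COC(=O)[C:7]#[C:9]c1ccccc1`, which bears C7 and C9.

Read the drawing atom by atom. C3 carries the bromine, and O4 carries the formal negative charge at the end of the chain C3, N8, O4. On the alkyne, C7 carries the ester group and C9 carries the phenyl ring. Two bonds form, C3-C7 and O4-C9. The product is drawn with a five-membered ring.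

Now follow the forecaster's reasoning. The forecaster reasoned that the ester group would make the alkyne electron-poor. It thought that conjugation would put the stronger electrophilic character on C9. It argued that O4 would be the richer end of the dipole and C3 the better acceptor end. The forecaster expected C3-C7 to be the more advanced contact at the transition state. It expected O4-C9 to lag and to be the longer of the two. The forecaster pictured both forming bonds as still long at the saddle point, and it reasoned that the alkyne would have hardly begun to bend. From that one would expect an early transition state. The forecaster judged that the electron-poor alkyne and the reactive halogenated dipole should ease the climb. It then guessed a free-energy barrier above the complex of the two partners.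

With that on the table, we can turn to the calculation. In the calculation the path runs in one stage, and the saddle point carries a single imaginary frequency of 364i cm-1. C3-C7 makes up 70% of the stretching of the two forming bonds in the imaginary mode, and O4-C9 makes up 30% of the stretching of the two forming bonds in the imaginary mode.

Take the carbon-carbon contact next. The optimised structure has C3-C7 at 2.28 Å at the transition state, and the forecast of 2.18 Å for C3-C7 was 0.10 Å too short, which counts as a hit. For the carbon-oxygen contact the figure is O4-C9 at 2.39 Å; the forecast of 2.42 Å for O4-C9 was 0.03 Å too long, which counts as a hit. The path ends with C3-C7 at 1.44 Å at the product end of the path and O4-C9 at 1.35 Å.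

Lengths are one measure, and bond orders are another. The bond orders are of Wiberg's kind, in the IAO basis and the charges are IAO charges, at B3LYP-D3(BJ)/def2-SVP. At the saddle point we find a C3-C7 bond order of 0.22 at the transition state and an O4-C9 bond order of 0.17. Among the bonds already present, the same structure has an N8-O4 bond order of 1.43, a C3-N8 bond order of 2.10 and a C7-C9 bond order of 2.45. C3-C7 has covered 19% of the way to its product bond order, and O4-C9 has covered 14% of the way to its product bond order. On average the two forming bonds stand at 16% of their change in bond order, and the blind forecast that the transition state would be early holds: the saddle point is early.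

Now we can come to your question about the energy. Energies are given in free energy (harmonic, 1 M) at ωB97M-V/def2-TZVP//B3LYP-D3(BJ)/def2-SVP in the gas phase, unless something else is named, and a barrier is counted from the complex of the two partners. Distortion is the place to start. The electronic distortion energy of partner A at B3LYP-D3(BJ)/def2-SVP in the gas phase, 12.9 kcal/mol, is larger than that of partner B, 6.8 kcal/mol. Between the distorted partners the calculation has an electronic interaction energy of -13.5 kcal/mol between the two distorted partners at the transition state at B3LYP-D3(BJ)/def2-SVP in the gas phase. The whole step comes with a -79.8 kcal/mol reaction energy in free energy (harmonic, 1 M) between the minima at the two ends of the path at ωB97M-V/def2-TZVP//B3LYP-D3(BJ)/def2-SVP in the gas phase. As for the climb itself, the barrier in free energy (harmonic, 1 M) above the complex of the two partners in the gas phase, always with the saddle point and the minima on both sides as optimised at B3LYP-D3(BJ)/def2-SVP, comes to 16.1 kcal/mol at B3LYP-D3(BJ)/def2-SVP, 18.0 kcal/mol at M06-2X/6-31G(d), 16.0 kcal/mol at PBE0-D3(BJ)/def2-SVP, 15.8 kcal/mol at PBE0-D3(BJ)/def2-TZVP and 17.8 kcal/mol at ωB97M-V/def2-TZVP. The blind forecast of 18.0 kcal/mol for the barrier in free energy (harmonic, 1 M) above the complex of the two partners at ωB97M-V/def2-TZVP//B3LYP-D3(BJ)/def2-SVP in the gas phase was 0.2 kcal/mol too high, which counts as a hit.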